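A: The forecaster thought of one thing on seeing `n1cc(cn[c:3]1[O-:9])Oc1cccc(c1)C(F)(F)F.C[CH2:6][Br:2]>>c1(cccc(C(F)(F)F)c1)Oc1cn[c:3]([O:9][CH2:6]C)nc1.[Br-:2]`: O9 should attack C6 from the side opposite the bromine, and bromide should leave in the same act.

B: So the substrate `[O-]c1ncc(cn1)Oc1cccc(c1)C(F)(F)F` and the bromoethane `CCBr` are the two reactants.

A: Yes. The step is a halide displacement at carbon by an aryloxide.

B: What did the forecaster make of that oxygen as an attacker?

A: The forecaster judged O9 a poor nucleophile for an anion. It reasoned that the charge would spread onto the two ring nitrogens flanking C3. It thought the aryloxy substituent with its trifluoromethyl group would weaken the ring further. The forecaster argued that attack would have to pull charge back onto O9 at the cost of that delocalization.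

B: And the ethyl side, with the leaving group?

A: The forecaster expected a small extra cost from the methyl group on C6. It thought bromide a good leaving group, but it judged that a weakly basic nucleophile would bring only a small driving force.

B: Where did that put the barrier?

A: The forecaster expected a barrier well above that of a simple alkoxide and somewhat above that of a phenoxide.

B: And the two bonds at the transition state?

A: The forecaster reasoned that a weak nucleophile and a small driving force should give a fairly central transition state. It expected the carbon-bromine stretching to be slightly late. The forecaster pictured O9-C6 as a bond well beyond its final length.

B: Now the calculation. What stands behind its numbers?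

A: The origin of energies and geometries is a neural network potential named OrbMol v2. The scale is gas-phase electronic energy, from the complex of both partners, if nothing else is said.

B: How high is the barrier?

A: The calculation arrives at a 15.4 kcal/mol barrier. The blind guess of 18.0 kcal/mol for the barrier lies 2.6 kcal/mol over the calculated value. One initial conformer stands behind the barrier.

B: What about charge and bonding at the transition state?

A: GFN2-xTB gave both the charges and the Wiberg bond orders. Between the two molecules, the substrate has given up charge at the saddle point, and the bromoethane has taken up charge at the transition state. The bonds around C6 and O9 show an O9-C6 bond order of 0.30 at the saddle point, a C6-Br2 bond order of 0.53 and an O9-C3 bond order of 1.45.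

B: What are the distances for the new bond to oxygen?

A: The optimised structures have O9-C6 at 1.47 Å at the path's end and O9-C6 measuring 2.05 Å at the saddle point. The forecast of 2.00 Å for O9-C6 is 0.05 Å shorter than the calculated value.

B: And the bond to bromine?

A: That bond shows C6-Br2 of length 1.98 Å in the path's first minimum and C6-Br2 measuring 2.47 Å at the transition state. The forecast of 2.38 Å for C6-Br2 is 0.09 Å shorter than the calculated value. The potential mimics ωB97M-V/def2-TZVPD.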